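`C[NH:5][N:8](O)[CH2:6][C:3]#[CH:1]`

Six atoms make up the ring in which the bonds change at the saddle point: C1, C3, C6, N8, N5 and H5. The reactant `[CH:1]#[C:3][CH2:6][N:8](O)[NH:5]C` carries them in a chain. The terminal alkyne carbon C1 is joined to C3, C3 to the methylene carbon C6, and C6 to N8, the nitrogen that bears the hydroxyl group. N8 is bonded to N5, which holds a methyl group and the hydrogen H5. Written with its labels, the step is `C[NH:5][N:8](O)[CH2:6][C:3]#[CH:1]>>C/[N:5]=[N:8]/O.[CH2:1]=[C:3]=[CH2:6]`.

The drawn structures fix what must happen. C1-H5 forms and N5-H5 breaks, so the hydrogen passes from nitrogen to the alkyne terminus. N8-C6 breaks, and the molecule parts into two fragments. N8-N5 rises to a double bond, giving `C/N=N/O`. C6-C3 rises to a double bond, while C1-C3 goes from triple to double, and the three carbons leave as `C=C=C`.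

The saddle point and the minima on both sides of it were optimised at B3LYP-D3(BJ)/def2-SVP; each other level enters as a single point on those geometries. What remains open can be put as questions. How high is the barrier of this fragmentation? By how much does the number move when the level is changed? What part of it belongs to the dispersion term? Before any answer a convention is needed: energies are given in electronic energy at B3LYP-D3(BJ)/def2-SVP in the gas phase, unless something else is named, and a barrier is counted from the minimum at the reactant end of the path.

The shifts come ahead of the barriers. Within the geometry's own level, the calculation finds that at B3LYP-D3(BJ)/def2-SVP, in electronic energy, the D3(BJ) dispersion term lowers the barrier, counted from the minimum at the reactant end of the path, by 1.7 kcal/mol. Next in the order of levels, the calculation gives that going from B3LYP-D3(BJ)/def2-SVP to M06-2X/def2-TZVP//B3LYP-D3(BJ)/def2-SVP, in electronic energy in the gas phase, raises the barrier, counted from the minimum at the reactant end of the path, by 9.9 kcal/mol. For the remaining level, it gives that going from B3LYP-D3(BJ)/def2-SVP to ωB97M-V/def2-TZVP//B3LYP-D3(BJ)/def2-SVP, in electronic energy in the gas phase, raises the barrier, counted from the minimum at the reactant end of the path, by 10.0 kcal/mol.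

These statements concern this one saddle point and these levels, and they carry no judgement on which number is to be trusted. As for the barriers themselves, the calculation finds that the barrier in electronic energy above the minimum at the reactant end of the path in the gas phase, always with the saddle point and the minima on both sides as optimised at B3LYP-D3(BJ)/def2-SVP, comes to 27.4 kcal/mol at B3LYP-D3(BJ)/def2-SVP, 29.1 kcal/mol at B3LYP/def2-SVP, 37.4 kcal/mol at M06-2X/def2-TZVP and 37.5 kcal/mol at ωB97M-V/def2-TZVP.

The reaction energies are a separate matter, taken in the same sequence of levels. At the geometry's own level the calculation yields a -11.7 kcal/mol reaction energy in electronic energy between the minima at the two ends of the path at B3LYP-D3(BJ)/def2-SVP in the gas phase. With the dispersion term left out it yields a -13.8 kcal/mol reaction energy in electronic energy between the minima at the two ends of the path at B3LYP/def2-SVP//B3LYP-D3(BJ)/def2-SVP in the gas phase. The third level gives a -7.4 kcal/mol reaction energy in electronic energy between the minima at the two ends of the path at M06-2X/def2-TZVP//B3LYP-D3(BJ)/def2-SVP in the gas phase. The fourth gives a -9.7 kcal/mol reaction energy in electronic energy between the minima at the two ends of the path at ωB97M-V/def2-TZVP//B3LYP-D3(BJ)/def2-SVP in the gas phase.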